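Picture the forecaster's first thought on seeing the two structures: the forecaster pictured a three-atom unit adding across a carbon-carbon double bond in a single passage through one saddle point. Let us write the reaction down before we go on: `C[N-:9][N+:2]#[C:6]C(F)(F)F.O=[N+]([O-])[CH:8]=[CH2:1]>>C[N:9]1[N:2]=[C:6](C(F)(F)F)[C@H:8]([N+](=O)[O-])[CH2:1]1`. To fix the names, partner A is `C[N-:9][N+:2]#[C:6]C(F)(F)F`, which bears N2, C6 and N9, and partner B is `[CH2:1]=[CH:8][N+](=O)[O-]`, which bears C1 and C8. What can you read off the drawing yourself? C6-C8 forms and N9-C1 forms, and a five-membered ring closes. C6 carries the trifluoromethyl group, N9 carries a methyl group, C8 carries the nitro group, and C1 is a methylene end.

Now to the reasoning behind the barrier. The forecaster reasoned that the trifluoromethyl group would pull electron density out of partner A and would weaken the nucleophilic character of C6. It reasoned that the nitro group would make C1 the natural electrophilic site of partner B. In the forecaster's view the pairing drawn here, N9 with C1 and C6 with C8, would leave the strongest donor and acceptor match unused. The forecaster concluded that the climb should lie clearly above the very low ones it associated with unhindered additions of this kind.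

What of the geometry? The forecaster argued that neither new bond would enjoy a dominant orbital match, so the two distances should differ only mildly. It expected the contact of N9 with C1 to be the tighter one and the contact of C6 with C8 to be a little longer. The forecaster judged that the making of two sigma bonds and a ring should release much energy, and it concluded that both distances should still lie well above final bond lengths. Its committed placement was that the transition state would be central.

So much for the view from the structures alone. Where does the saddle point really lie? In the optimised structure the reacting atoms form a ring of five atoms, and you find C6-C8 measuring 2.37 Å at the transition state. On that carbon-carbon distance, the forecast of 2.30 Å for C6-C8 was 0.07 Å too short, which counts as a hit. The other contact appears with N9-C1 measuring 2.31 Å. The forecast of 2.20 Å for N9-C1 was 0.11 Å too short, which counts as a hit. For scale, the finished ring has C6-C8 measuring 1.51 Å at the product end of the path and N9-C1 measuring 1.47 Å.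

How high is the climb? A word on conventions comes before any energy: the level is ωB97M-V/def2-TZVP//B3LYP-D3(BJ)/def2-SVP in the gas phase and the energies are given in free energy (harmonic, 1 M), unless something else is named; a barrier is counted from the complex of the two partners. With that settled, the calculation gives a barrier of 10.1 kcal/mol in free energy (harmonic, 1 M) above the complex of the two partners at ωB97M-V/def2-TZVP//B3LYP-D3(BJ)/def2-SVP in the gas phase. As to this height, the blind forecast of 18.0 kcal/mol for the barrier in free energy (harmonic, 1 M) above the complex of the two partners at ωB97M-V/def2-TZVP//B3LYP-D3(BJ)/def2-SVP in the gas phase was 7.9 kcal/mol too high. The whole step comes out with a -57.5 kcal/mol reaction energy in free energy (harmonic, 1 M) between the minima at the two ends of the path at ωB97M-V/def2-TZVP//B3LYP-D3(BJ)/def2-SVP in the gas phase.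

How far have the bonds come at the top? You need to know what is being counted: the charges are IAO charges and the bond orders are of Wiberg's kind, in the IAO basis, at B3LYP-D3(BJ)/def2-SVP. Bond by bond, C6-C8 has made 20% of its change in bond order at the transition state, and N9-C1 has made 24% of its change in bond order. Over the pair, the two forming bonds have made 22% of their change in bond order on average. Concerning the place of the saddle point along the path, the blind forecast that the transition state would be central does not hold: the transition state is early.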